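Begin at the reactant end of the path, with the reaction as drawn: `C1CO[B:4]([CH2:9]/[CH:5]=[CH:7]/C2CC2)O1>>C1CO[B:4]([C@H:7](C2CC2)[CH:5]=[CH2:9])O1`. You see one molecule on the left and one on the right, with the same atoms in both. Read the left side from the boron outward. Two rings are drawn there: a five-membered ring with two oxygens in it, and a three-membered ring of carbon only. B4 belongs to the five-membered ring and is bonded to both oxygens. Its third bond goes to C9, a methylene carbon. C9 is joined to C5 by a single bond, C5 is joined to C7 by a double bond, and C7 bears the three-membered ring.

Now go to the right side. B4 has the same two oxygens, but its third bond goes to C7, and C7 still bears the three-membered ring. C7 is joined to C5 by a single bond, and C5 to C9 by a double bond, which leaves C9 as a methylene end. At the boron, B4-C7 forms and B4-C9 breaks. Along the chain, C5-C7 drops to a single bond and C9-C5 rises to a double bond. C9, C5 and C7 are the same three carbons on both sides; what moves is the boron, from one end of that chain to the other.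

As drawn, from left to right, this step is a 1,3-borotropic shift of an allylboron compound.

You need two conventions for the numbers on this path. The level is B3LYP-D3(BJ)/def2-SVP in the gas phase and the energies are given in electronic energy, unless something else is named; a barrier is counted from the minimum at the reactant end of the path. Charges are IAO charges and bond orders are Wiberg bond orders in the IAO basis.

Put your eye on B4 and on its distances to C7 and C9: at 2% of the stretch of the path in which the bonds change the electronic energy at B3LYP-D3(BJ)/def2-SVP in the gas phase is 18.0 kcal/mol above the minimum at the reactant end of the path, with B4-C7 at 2.50 Å (bond order 0.09), B4-C9 at 1.57 Å (0.92).

Stay with B4, C7 and C9 as you go along the path. Where does the transition state lie? The transition state comes at 55% of the stretch of the path in which the bonds change. How high is that point? The path has a barrier in electronic energy above the minimum at the reactant end of the path at B3LYP-D3(BJ)/def2-SVP in the gas phase that comes to 43.2 kcal/mol. Right beside it stands a barrier in electronic energy above the minimum at the reactant end of the path at ωB97M-V/def2-TZVP//B3LYP-D3(BJ)/def2-SVP in the gas phase that comes to 41.8 kcal/mol.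

How far have the two bonds at B4 changed there? The two forming and breaking bonds have made 54% of their change in bond order at the transition state, on average: by that measure (under 40% early, over 60% late) it is central; where it lies on the way, in per cent of the stretch, is another measure. Along the path the bonds change in one stage.

Now return to B4 and to C7 and C9: at 97% of the stretch of the path in which the bonds change the electronic energy at B3LYP-D3(BJ)/def2-SVP in the gas phase is 23.6 kcal/mol above the minimum at the reactant end of the path, with B4-C7 at 1.56 Å (bond order 0.89), B4-C9 at 2.50 Å (0.09).

The point at 97% of that stretch is not the path's end: its energy stands 19.5 kcal/mol above the minimum at the product end of the path. The calculation gives a reaction energy of 4.1 kcal/mol in electronic energy between the minima at the two ends of the path at B3LYP-D3(BJ)/def2-SVP in the gas phase.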